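Two bonds have to form and two have to break in `[H]/N=C/[CH:4]([NH2:6])[CH2:9]C.C[C:2]#[CH:5]>>[H]/N=C/[CH:4]=[N:6]/[H].C[C:2](=[CH2:5])[CH2:9]C`: C5-H6 and C9-C2 form, H6-N6 and C9-C4 break. Start with the amine partner, `[H]/N=C/[CH:4]([NH2:6])[CH2:9]C`. Its carbon C4 carries three groups that count here: the imine carbon, the amine nitrogen N6, and the ethyl group, joined through its methylene carbon C9. The other partner is propyne, `[CH:5]#[C:2]C`. Its triple bond is C2-C5, with C5 the terminal carbon and C2 the carbon that bears the methyl group.

Now read the two sides of the arrow against each other. The hydrogen H6 leaves N6 and ends up on C5. The ethyl group leaves C4 and ends up on C2, and C9 is the atom that changes partners. On the nitrogen side, C4-N6 rises to a double bond, and the diimine `[H]/N=C/[CH:4]=[N:6]/[H]` is what remains. On the alkyne side, the triple bond C2-C5 is drawn as a double bond in `[CH2:5]=[C:2](C)[CH2:9]C`, where C2 holds the methyl group and the ethyl group and C5 is a methylene end. The reacting atoms C4, N6, H6, C5, C2 and C9 form a ring of six atoms at the transition state.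

For the numbers that come next, unless something else is named, an energy here is an electronic energy at B3LYP-D3(BJ)/def2-SVP in the gas phase, and a barrier is counted from the complex of the two partners. In the same way, bond orders are Wiberg bond orders in the IAO basis and charges are IAO charges.

Where along the path does the transition state lie? The transition state lies at 52% of the stretch of the path in which the bonds change. Look at H6 and C9, the two atoms that change partners: 51% into the stretch of the path in which the bonds change, the electronic energy at B3LYP-D3(BJ)/def2-SVP in the gas phase stands at 86.0 kcal/mol above the complex of the two partners; C5-H6 is 1.50 Å long (bond order 0.26), C9-C2 is 2.36 Å long (0.35), H6-N6 is 1.13 Å long (0.64), C9-C4 is 2.40 Å long (0.40).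

How far have the four forming and breaking bonds come at the transition state? The four forming and breaking bonds have made 42% of their change in bond order at the transition state, on average: by that measure (under 40% early, over 60% late) it is central; where it lies on the way, in per cent of the stretch, is another measure.

How high is the climb? The calculation places it at an 86.1 kcal/mol barrier in electronic energy above the complex of the two partners at B3LYP-D3(BJ)/def2-SVP in the gas phase. Beside it stands a 98.9 kcal/mol barrier in electronic energy above the complex of the two partners at ωB97M-V/def2-TZVP//B3LYP-D3(BJ)/def2-SVP in the gas phase. Along the path the bonds change in one stage.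

On the far side of the saddle point, look at C5 and C2, the two carbons of the old triple bond: 98% into the stretch of the path in which the bonds change, the electronic energy at B3LYP-D3(BJ)/def2-SVP in the gas phase stands at 25.8 kcal/mol above the complex of the two partners; C5-H6 is 1.09 Å long (bond order 0.89), C9-C2 is 1.87 Å long (0.92), H6-N6 is 1.86 Å long (0.05), C9-C4 is 2.68 Å long (0.02). The point at 98% of that stretch is not the path's end: its energy stands 48.3 kcal/mol above the minimum at the product end of the path. The whole step has a reaction energy in electronic energy between the minima at the two ends of the path at B3LYP-D3(BJ)/def2-SVP in the gas phase that comes to -22.5 kcal/mol.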